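Start with the groups on the reacting atoms in `N#C[C:7]1(C#N)[CH2:5][N:3]1c1ccc(-c2ncco2)cc1>>N#C[C-:7](C#N)[N+:3](c1ccc(-c2ncco2)cc1)=[CH2:5]`. The step drawn here, read from left to right, is a ring opening of an aziridine to an azomethine ylide.

What do you see at C7? Two cyano groups on the same carbon, plus two ring bonds, one to C5 and one to N3. That carbon bears no hydrogen. What about C5? It is a methylene carbon, with two hydrogens and its two ring bonds, to N3 and to C7. And N3? It bears no hydrogen either, and its third bond goes to a benzene ring. Go to the ring position opposite N3 and you find an oxazole, joined through the carbon that stands between the oxazole's nitrogen and its oxygen. The reactant holds three rings as drawn: the three-membered one, the benzene ring and the five-membered oxazole. No atom in it carries a formal charge.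

Which bonds change? Read them off the two structures. C7-C5 breaks, and it is the one bond lost in this step. N3-C5 rises to a double bond. No bond forms between atoms that were apart in the reactant.

What is new in the product? The three-membered ring is gone, and C5, N3 and C7 now form an open chain. N3 bears a formal positive charge, along with its double bond to C5. C5 keeps its two hydrogens. C7 bears a formal negative charge and keeps both cyano groups.

Gas phase, electronic energies, barriers from the reactant at its lowest located minimum; the geometries come from B3LYP-D3(BJ)/def2-SVP. This step's barrier reads 24.3 kcal/mol at B3LYP-D3(BJ)/def2-SVP and 32.5 kcal/mol at ωB97M-V/def2-TZVP, a move by +8.2 kcal/mol. For that change the class's median is +8.1 kcal/mol over 57 steps computed alike; eight of ten lie between +7.3 kcal/mol and +8.3 kcal/mol; this step lies inside that span. Add the class's median to a barrier at B3LYP-D3(BJ)/def2-SVP: in eight of ten or more of these steps the sum lay within 0.8 kcal/mol of the barrier at ωB97M-V/def2-TZVP; on a next step of the class allow for as much. This step's own sum, 32.4 kcal/mol, misses its barrier at ωB97M-V/def2-TZVP by 0.1 kcal/mol: within the allowance.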